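`C=C[C@@H]1C[C:5](=[O:4])c2cc(Cl)ccc2N1C(=O)OC.[FeH2:7]<-1<-2(<-[NH:8](CC[P:3]1(C)C)CC[P:9]2(C)C)<-[C-]#[O+]`

The vinyl group, the chlorine on the benzene ring and the methoxycarbonyl group on the ring nitrogen stand on both sides of the step, and H7a stays on Fe7 throughout the drawing. The step itself reads `C=C[C@@H]1C[C:5](=[O:4])c2cc(Cl)ccc2N1C(=O)OC.[FeH2:7]<-1<-2(<-[NH:8](CC[P:3]1(C)C)CC[P:9]2(C)C)<-[C-]#[O+]>>C=C[C@@H]1C[C@H:5]([O-:4])c2cc(Cl)ccc2N1C(=O)OC.[FeH+:7]<-1<-2(<-[P:9](C)(C)CC[NH:8]2CC[P:3]1(C)C)<-[C-]#[O+]`.

The step is the shift of a hydride from a pincer complex of iron to a carbonyl group, as far as the ion pair. An arrow in the drawing is a bond whose two electrons come from the ligand. Energies and structures rest on a neural network potential, OrbMol v2.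

Now to what sits on the metal. In the starting complex Fe7 holds carbon monoxide and an amine pincer with two dimethylphosphino arms. From N8, which bears H8, a chain of carbons runs to P3 and another to P9, and each chain completes a ring through Fe7. H7a and H7b complete the set of atoms on the iron. In the organic partner, C5 carries O4 and belongs to the six-membered nitrogen ring fused to the benzene ring, between a methylene group and an aromatic carbon. In the drawing C5-H7b forms, and Fe7-H7b breaks. In the final form O4 is an alkoxide oxygen on C5, and Fe7 bears a positive charge.

The drawing leaves several questions open. Do the two drawn partners stand apart in the starting form? The two drawn molecules form one complex at the start. Does H7b part from Fe7 entirely? The drawing omits it, but at the end H7b is still held by Fe7 as well. What becomes of H8? At the end H8 is still on N8 and holds O4, and the two ions lie together as a pair. Which spin state applies? The complex was taken as a singlet throughout.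

No bond lengths are given for the start and the end, as too few were checked. C5-H7b stands at 1.68 Å at the top of the barrier, and Fe7-H7b is 1.66 Å at the top of the barrier. O4···H8 is 1.78 Å at the top of the barrier, while at the top of the barrier N8-H8 is 1.03 Å. O4-C5 is 1.24 Å at the top of the barrier. At the top of the barrier Fe7-N8 measures 2.07 Å, and Fe7-P3 reads 2.19 Å at the top of the barrier. At the top of the barrier Fe7-P9 reads 2.18 Å, and at the top of the barrier Fe7-H7a reads 1.54 Å.

OrbMol v2 approximates ωB97M-V/def2-TZVPD; a small network trained at that level on similar steps corrected the electronic energies. Electronic energies include no zero-point energy, and a hydrogen moves in this step. Counting starts at the first minimum, with gas-phase electronic energy. The path passes a saddle point 3.2 kcal/mol above the start. A single arrangement and conformer of the partners was followed, and a lower one may exist. The second minimum sits 1.8 kcal/mol below the first, and the profile gives 5.0 kcal/mol for the reverse step. Only this step of the cycle was calculated.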